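The forecaster thought first of the methoxy group on the alkene and of the fluorinated ring on the azide.

The step as drawn is `Fc1c(F)c(F)c([N:6]=[N+:2]=[N-:5])c(F)c1F.CO[CH:9]=[CH2:1]>>CO[C@@H:9]1[N:5]=[N:2][N:6](c2c(F)c(F)c(F)c(F)c2F)[CH2:1]1`. As drawn, from left to right, this step is a 1,3-dipolar cycloaddition of an azide to an alkene. Partner A is `[N-:5]=[N+:2]=[N:6]c1c(F)c(F)c(F)c(F)c1F`, which bears N2, N5 and N6, and partner B is `[CH2:1]=[CH:9]OC`, which bears C1 and C9. In the drawing, C9 carries the methoxy group, C1 is the methylene end of the alkene, and N6 carries the pentafluorophenyl ring. Two bonds must form, N6-C1 and N5-C9. N6-N2 drops to a single bond, and C1-C9 drops to a single bond. The ring of the product holds five atoms: C1, C9, N5, N2 and N6.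

How high should the barrier be? The forecaster reasoned that the methoxy group would push electron density onto C1. It reasoned that C1 would thus be the nucleophilic end of the alkene. The forecaster expected the pentafluorophenyl group to pull electrons from the azide and to lower its acceptor orbital. It expected the main interaction to be donation from the alkene into the azide. The forecaster judged the link from C1 to the substituted N6 to be the less favourable connectivity for orbital overlap. It expected this path to cost more than the other regiochemistry and to stand noticeably above ordinary azide-alkene barriers. It assumed that the complex of the partners would bring some stabilisation that the climb would have to give back.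

What should the forming bonds look like at the saddle point? The forecaster argued that positive charge should build at C9 as N6 approached C1. It expected the methoxy group to stabilise that charge and the terminal nitrogen N5 to accommodate the negative charge. It concluded that N6-C1 would be the advanced bond and N5-C9 the lagging one. It judged that both distances would still be far from their final values. It concluded that the transition state would be central.

So what does the climb come to? What follows is enthalpy at ωB97M-V/def2-TZVP on geometries from B3LYP-D3(BJ)/def2-SVP in the gas phase, with each barrier counted from the complex of the two partners, wherever nothing else is named. The first figure for this saddle point is a barrier of 15.3 kcal/mol above the separated molecules, in electronic energy at B3LYP-D3(BJ)/def2-SVP in the gas phase. The second figure for it is a barrier of 26.3 kcal/mol above the complex of the two partners, in enthalpy at ωB97M-V/def2-TZVP//B3LYP-D3(BJ)/def2-SVP in the gas phase. The blind forecast of 24.0 kcal/mol for the barrier in enthalpy above the complex of the two partners at ωB97M-V/def2-TZVP//B3LYP-D3(BJ)/def2-SVP in the gas phase came out 2.3 kcal/mol too low. For the whole step the calculation has a reaction energy of -21.0 kcal/mol between the minima at the two ends of the path, in enthalpy at ωB97M-V/def2-TZVP//B3LYP-D3(BJ)/def2-SVP in the gas phase.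

What do the two molecules pay to take up their shapes at the saddle point? The electronic distortion energy of partner A at B3LYP-D3(BJ)/def2-SVP in the gas phase, 23.8 kcal/mol, is larger than that of partner B, 9.5 kcal/mol. Set against these costs is an electronic interaction energy of -18.1 kcal/mol between the two distorted partners at the transition state at B3LYP-D3(BJ)/def2-SVP in the gas phase.

Which pairing of frontier orbitals lies closer? The calculation sets the HOMO of partner A at -7.0 eV at B3LYP-D3(BJ)/def2-SVP and the LUMO of partner A at -1.8 eV at B3LYP-D3(BJ)/def2-SVP. Across from them stand the HOMO of partner B at -6.1 eV at B3LYP-D3(BJ)/def2-SVP and the LUMO of partner B at 0.7 eV at B3LYP-D3(BJ)/def2-SVP. The gap from the HOMO of partner A to the LUMO of partner B at B3LYP-D3(BJ)/def2-SVP, 7.6 eV, is larger than the gap from the HOMO of partner B to the LUMO of partner A at B3LYP-D3(BJ)/def2-SVP, 4.4 eV.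

How long are the forming bonds at the saddle point? The optimised structure has N6-C1 at 2.12 Å at the transition state. The forecast of 2.05 Å for N6-C1 came out 0.07 Å too short, which counts as a hit. The same structure has N5-C9 at 2.16 Å. The forecast of 2.45 Å for N5-C9 came out 0.29 Å too long. The finished ring has N6-C1 at 1.46 Å at the product end of the path and N5-C9 at 1.49 Å.

What do the bond orders say at that point? By bond order is meant the Wiberg bond order in the IAO basis, by charge the IAO charge, at B3LYP-D3(BJ)/def2-SVP. The bond order of N6-C1 at the transition state, 0.34, and that of N5-C9, 0.34, are about the same. The bonds already present in the two molecules show an N6-N2 bond order of 1.35 at the transition state, an N5-N2 bond order of 2.08 and a C1-C9 bond order of 1.47.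

And how much charge has crossed between the molecules? Partner B has given up 0.16 e of charge at the transition state, and partner A has taken up 0.16 e of charge at the transition state.

Last comes the position of the saddle point along the path. N6-C1 has made 35% of its change in bond order at the transition state, and N5-C9 has made 36% of its change in bond order. On average the two forming bonds stand at 36% of their change in bond order. The blind forecast that the transition state would be central does not hold: the saddle point is early.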